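What happens to the atoms in this step, and what does its barrier tell me about a next step of its kind?

Start with the groups in the drawing, `C[Si](C)(C)C[C:10]1=[CH:6][C@H:5]2[N:8]=[N:9][C@:1]1(C)[N:7]=[N:3]2>>C[Si](C)(C)C[c:10]1[c:1](C)[n:9][n:8][cH:5][cH:6]1.[N:3]#[N:7]`: C1 carries a methyl group and C5 a hydrogen, while C10, the ring neighbour of C1, carries the trimethylsilylmethyl group and C6, the ring neighbour of C5, a hydrogen. As drawn, from left to right, this step is a retro-Diels-Alder loss of dinitrogen from the bicyclic adduct of an azine and an alkyne. The reactant has C1 and C5 as bridgeheads, linked by three two-atom bridges, each drawn with a double bond: C10 and C6, N8 and N9, N7 and N3. Any two of these bridges make a six-membered ring with the bridgeheads. Two bonds break, C1-N7 and N3-C5, and the bridge of N7 and N3 leaves as dinitrogen, in which N7-N3 is a triple bond. What is new in the pyridazine `C[c:1]1[n:9][n:8][cH:5][cH:6][c:10]1C[Si](C)(C)C` is the aromaticity of its ring of six atoms with N8 and N9 side by side: C1 bears the methyl group and C5 the hydrogen, and each has lost its bond to a nitrogen of the departing bridge. Within that ring, C1-N9, C1-C10, C5-N8 and C5-C6 gain double-bond character, while N8-N9 and C10-C6 give up part of theirs.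

On geometries from B3LYP-D3(BJ)/def2-SVP throughout: electronic energies in the gas phase, with barriers from the reactant at its lowest located minimum. -0.6 kcal/mol: by so much this step's barrier moves from B3LYP-D3(BJ)/def2-SVP, 2.7 kcal/mol, to B3LYP-D3(BJ)/def2-TZVP, 2.1 kcal/mol. In its class, 54 steps computed alike, the same change comes to -0.5 kcal/mol in the median and to between -0.6 kcal/mol and -0.4 kcal/mol in eight of ten: this step lies at the lower edge of that span. The B3LYP-D3(BJ)/def2-TZVP barrier of a next step computed alike is estimated from its B3LYP-D3(BJ)/def2-SVP barrier by adding the class's median, and 0.1 kcal/mol is the allowance: eight of ten or more of the steps counted came within the allowance. Left as they are, this step's two barriers are 0.6 kcal/mol apart; the sum comes to 2.2 kcal/mol with the median, 0.1 kcal/mol away: within the allowance. The 54 steps counted include this step.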